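`COC[C:9]1=[C:7](Cl)[C:3](=[O:6])[C:8](=[O:1])[O:10]1>>COC[C:9]([C:7](Cl)=[C:3]=[O:6])=[O:10].[C-:8]#[O+:1]`

`CC(=O)c1ccc([C:9]2=[C:7](Cl)[C:3](=[O:6])[C:8](=[O:1])[O:10]2)cc1>>CC(=O)c1ccc([C:9]([C:7](Cl)=[C:3]=[O:6])=[O:10])cc1.[C-:8]#[O+:1]`

The two reactions shown share their class: either one, taken from left to right as drawn, is a loss of carbon monoxide from a furan-2,3-dione to an alpha-oxoketene.

The single change between the two structures is the group on C9: a methoxymethyl group in the methoxymethyl member, a 4-acetylphenyl group in the 4-acetylphenyl member. Each left-hand side holds one molecule, built on a five-membered ring with one oxygen atom in it. The ring runs through O10, C8, C3, C7 and C9, with O1 doubly bonded to C8, O6 doubly bonded to C3, chlorine on C7 and a double bond between C7 and C9. Each right-hand side holds two molecules: the open-chain alpha-oxoketene and carbon monoxide, made up of C8 and O1.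

Two bonds break, the same two in both reactions: O10-C8 and C8-C3, and with them the ring is gone. C8-O1 rises to a triple bond. O10-C9 rises to a double bond, so C9 is a ketone carbon on the right-hand side. C3-C7 rises to a double bond and C7-C9 drops to a single bond, which gives the ketene unit of C7, C3 and O6.

The varied group stands on C9 on both sides, an atom whose bonds change; C8 and C3 lie two bonds from C9 on the left-hand side. In the methoxymethyl member a methylene carbon is the atom bonded to C9, with the methoxy oxygen one atom further off. In the 4-acetylphenyl member a carbon of the benzene ring is bonded to C9, and the acetyl group stands further off, at the para position of that ring.

The structures of reactants and products were optimised once, at B3LYP-D3(BJ)/def2-SVP, and their harmonic frequencies come from that level too; lower means further towards the negative; at 1.0 kcal/mol or less apart, two reaction energies are too close to call; for both members the reaction energy is taken between the separate, relaxed molecules of the two sides, right-hand side less left-hand side; the reaction energies compared come from the single level B3LYP-D3(BJ)/def2-SVP, for the gas phase; in the zero-point-corrected energy each molecule's electronic energy is raised by the zero-point energy of its harmonic vibrations.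

The reaction energies in electronic energy are 19.5 kcal/mol (the methoxymethyl member) and 28.8 kcal/mol (the 4-acetylphenyl member): a difference of 9.3 kcal/mol, and the methoxymethyl member lies lower.

The methoxymethyl member's reaction energy in the zero-point-corrected energy amounts to 15.4 kcal/mol, the 4-acetylphenyl member's to 24.6 kcal/mol: the methoxymethyl member is lower in reaction energy by 9.2 kcal/mol.

Subtracting the methoxymethyl member's reaction energy from the 4-acetylphenyl member's gives the energy of a formal exchange: the 4-acetylphenyl member's reaction forwards, the methoxymethyl member's backwards.

The methoxymethyl member's reaction energy shifts by -4.1 kcal/mol between electronic energy and the zero-point-corrected energy; the 4-acetylphenyl member's shifts by -4.2 kcal/mol; the difference was +9.3 kcal/mol and becomes +9.2 kcal/mol: a change of 0.1 kcal/mol.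

In this class, where 341 pairs of 235 reactions are counted, the median sizes are 4.3 kcal/mol for the shift of a reaction energy and 0.1 kcal/mol for the change of a difference; in eight pairs out of ten the change stays at 0.2 kcal/mol or less; a lower member can be named in electronic energy in 196 pairs: in the zero-point-corrected energy the same member is lower in 193, the other in none, and the call is too close in 3; this pair is part of that count.

In the case of one more pair from this class, take the difference in the zero-point-corrected energy to be its value in electronic energy: within 0.2 kcal/mol of that value eight times out of ten; in 193 of the 196 ranked pairs the lower member stays the same; one reaction energy alone shifts by 4.3 kcal/mol in the median, at least double the 0.1 kcal/mol of a difference; whether the harmonic treatment is right in itself, these counts do not say.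

In this pair the difference changes by 0.1 kcal/mol, within the rule's 0.2 kcal/mol; the methoxymethyl member stays the lower member, in electronic energy and in the zero-point-corrected energy.

How often such an estimate holds was counted on some computed cases of the class; for further cases it may hold less often.

The electronic reaction energies are better taken from ωB97M-V/def2-TZVP, which on the same geometries gives +13.9 kcal/mol for the methoxymethyl member and +20.1 kcal/mol for the 4-acetylphenyl member.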